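We start with the frontier orbitals, and for those we need the two molecules on the board: partner A is `[O-:3][N+:2]#[C:1]C(F)(F)F`, which bears C1, N2 and O3, and partner B is `FC(F)[C:9]1=[CH:5]CCCC1`, which bears C5 and C9. For partner A we have the HOMO of partner A at -8.3 eV at B3LYP-D3(BJ)/def2-SVP and the LUMO of partner A at -1.0 eV at B3LYP-D3(BJ)/def2-SVP. For partner B the calculation has the HOMO of partner B at -7.0 eV at B3LYP-D3(BJ)/def2-SVP and the LUMO of partner B at -0.1 eV at B3LYP-D3(BJ)/def2-SVP. Which pairing of a filled orbital with an empty one has the narrower gap? The gap from the HOMO of partner B to the LUMO of partner A at B3LYP-D3(BJ)/def2-SVP, 6.0 eV, is smaller than the gap from the HOMO of partner A to the LUMO of partner B at B3LYP-D3(BJ)/def2-SVP, 8.3 eV.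

Now let us write out the whole step as drawn: `FC(F)(F)[C:1]#[N+:2][O-:3].FC(F)[C:9]1=[CH:5]CCCC1>>FC(F)[C@:9]12CCCC[C@H:5]1[C:1](C(F)(F)F)=[N:2][O:3]2`. The step drawn here, read from left to right, is a 1,3-dipolar cycloaddition of a nitrile oxide to an alkene.

Let us read the structures slowly. C1 carries the trifluoromethyl group and is joined to N2, which is joined to O3. On the other partner, C5 and C9 both belong to a six-membered ring, with four methylene carbons completing it. C5 bears one hydrogen, and C9 bears the difluoromethyl group. Two bonds form, C1-C5 and O3-C9, and a new five-membered ring closes through C1, N2, O3, C9 and C5. C5-C9 drops to a single bond, and C1-N2 drops from a triple to a double bond. So the groups on C1 and C9 stand right beside the reacting atoms. What we want to know is how the saddle point looks, how far each new bond has come there, and what the climb to it costs.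

The optimised saddle point has C1-C5 at 2.19 Å and O3-C9 at 2.45 Å at the transition state. In the finished ring we have C1-C5 at 1.51 Å at the product end of the path and O3-C9 at 1.46 Å. How far has each new bond come in electronic terms? The bond orders are of Wiberg's kind, in the IAO basis and the charges are IAO charges, at B3LYP-D3(BJ)/def2-SVP. We read C1-C5 with a bond order of 0.29 at the transition state and O3-C9 with a bond order of 0.17. C1-C5 has covered 30% of the way to its product bond order, and O3-C9 has covered 19% of the way to its product bond order. On average the two forming bonds stand at 24% of their change in bond order.

And the bonds present from the start? The same structure carries C1-N2 with a bond order of 2.09, C5-C9 with a bond order of 1.59 and O3-N2 with a bond order of 1.44.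

Where on the way from reactants to product do we stand? The saddle point is early. Does anything interrupt the path? The path has a single stage.

Which partner gives electrons on the way up? Partner B has given up 0.10 e of charge at the transition state, and partner A has taken up 0.10 e of charge at the transition state.

Now for the energies. The setting, unless another is named: free energy (harmonic, 1 atm), ωB97M-V/def2-TZVP//B3LYP-D3(BJ)/def2-SVP, the gas phase, with a barrier measured from the separated molecules. How high is the climb? The calculation gives a barrier of 26.9 kcal/mol above the separated molecules, in free energy (harmonic, 1 atm) at ωB97M-V/def2-TZVP//B3LYP-D3(BJ)/def2-SVP in the gas phase.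

What does it cost, in electronic energy, to bend each partner into shape, and what do the bent partners get back from each other? The 18.5 kcal/mol of electronic energy to distort partner A, the 6.4 kcal/mol of electronic energy to distort partner B and the electronic interaction energy of -18.1 kcal/mol between them add up to the barrier of 6.8 kcal/mol in electronic energy above the separated molecules at B3LYP-D3(BJ)/def2-SVP in the gas phase.

Where does the step end? We finish with a reaction energy that comes to -36.3 kcal/mol between the separate, relaxed molecules of the two sides, in free energy (harmonic, 1 atm) at ωB97M-V/def2-TZVP//B3LYP-D3(BJ)/def2-SVP in the gas phase.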